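`O=[C:9]=[C:7](C1CCC1)/[CH:8]=[CH:6]\[CH:5]=[CH2:2]`

C7 carries a cyclobutyl group and is double-bonded to C9, and C9 in turn holds the oxygen. The other neighbour of C7 is C8, the start of a chain of four carbons, C8, C6, C5 and C2, with double bonds at C8-C6 and C5-C2. C8, C6 and C5 each bear one hydrogen, and C2 is a methylene end with no substituent. The reaction as drawn is `O=[C:9]=[C:7](C1CCC1)/[CH:8]=[CH:6]\[CH:5]=[CH2:2]>>O=[C:9]1[CH2:2][CH:5]=[CH:6][CH:8]=[C:7]1C1CCC1`. As drawn, from left to right, this step is a six-electron ring closure of a dienylketene to a cyclohexa-2,4-dienone. Comparing the two sides, C9-C2 is the one new bond, and no bond breaks outright. C7-C8 rises to a double bond, and C6-C5 rises to a double bond. C9-C7 drops to a single bond, C8-C6 drops to a single bond, and C5-C2 drops to a single bond. The product has a six-membered ring that contains the carbonyl carbon, and the cyclobutyl group stays on C7.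

The saddle point of this step and the minima on both sides were optimised at B3LYP-D3(BJ)/def2-SVP, and every other level named here is a single point on those geometries. Two questions are open. How high is the barrier, and what is the reaction energy? How far do these numbers differ from one level to the next? Unless something else is named, an energy here is an electronic energy at B3LYP-D3(BJ)/def2-SVP in the gas phase, and a barrier is counted from the reactant at its lowest located minimum. For the geometry's own level, the calculation gives a barrier of 10.0 kcal/mol in electronic energy above the reactant at its lowest located minimum at B3LYP-D3(BJ)/def2-SVP in the gas phase. The same level assigns this step a -29.8 kcal/mol reaction energy in electronic energy between the separate, relaxed molecules of the two sides at B3LYP-D3(BJ)/def2-SVP in the gas phase.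

The next single point changes both the functional and the basis set, and the step then has a barrier of 11.3 kcal/mol in electronic energy above the reactant at its lowest located minimum at M06-2X/6-31G(d)//B3LYP-D3(BJ)/def2-SVP in the gas phase. Its reaction energy comes out as a -32.7 kcal/mol reaction energy in electronic energy between the separate, relaxed molecules of the two sides at M06-2X/6-31G(d)//B3LYP-D3(BJ)/def2-SVP in the gas phase. How far does this barrier lie from the one at the geometry's own level? Set against B3LYP-D3(BJ)/def2-SVP, M06-2X/6-31G(d)//B3LYP-D3(BJ)/def2-SVP raises the barrier, counted from the reactant at its lowest located minimum, by 1.3 kcal/mol, both in electronic energy in the gas phase.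

Two further single points share one functional and differ in basis set. The first of them keeps the basis set of the geometry's own level and yields a barrier of 11.9 kcal/mol in electronic energy above the reactant at its lowest located minimum at ωB97X-D/def2-SVP//B3LYP-D3(BJ)/def2-SVP in the gas phase. For the two sides, this level yields a -33.6 kcal/mol reaction energy in electronic energy between the separate, relaxed molecules of the two sides at ωB97X-D/def2-SVP//B3LYP-D3(BJ)/def2-SVP in the gas phase. What is the shift here? Set against B3LYP-D3(BJ)/def2-SVP, ωB97X-D/def2-SVP//B3LYP-D3(BJ)/def2-SVP raises the barrier, counted from the reactant at its lowest located minimum, by 1.9 kcal/mol, both in electronic energy in the gas phase.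

The last single point has a different basis set and assigns the step a barrier of 12.7 kcal/mol in electronic energy above the reactant at its lowest located minimum at ωB97X-D/6-311+G(d,p)//B3LYP-D3(BJ)/def2-SVP in the gas phase. Its figure for the two sides is a -30.9 kcal/mol reaction energy in electronic energy between the separate, relaxed molecules of the two sides at ωB97X-D/6-311+G(d,p)//B3LYP-D3(BJ)/def2-SVP in the gas phase. What remains is the shift for this last level. Set against B3LYP-D3(BJ)/def2-SVP, ωB97X-D/6-311+G(d,p)//B3LYP-D3(BJ)/def2-SVP raises the barrier, counted from the reactant at its lowest located minimum, by 2.7 kcal/mol, both in electronic energy in the gas phase.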